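Question: in `Br[C:8](=[CH2:6])[CH:5]=[O:3].CO[C:1](OC)=[CH2:7]>>CO[C:1]1(OC)[CH2:6][C:8](Br)=[CH:5][O:3][CH2:7]1`, is it the carbon of the aldehyde group whose charge changes most toward the negative on the way to the transition state?

Answer. An aldehyde with a brominated vinyl group beside its carbonyl meets an alkene whose one end holds two methoxy groups. Two bonds form, C6-C1 and O3-C7, and a six-membered ring closes.

As for the names, partner A is `[CH2:6]=[C:8](Br)[CH:5]=[O:3]`, which bears O3, C5, C6 and C8, and partner B is `[CH2:7]=[C:1](OC)OC`, which bears C1 and C7. For the ends of the path, at the reactant end of the path the two partners lie side by side in one complex.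

In e, and in the order reactant end of the path, transition state, product end, the labelled atoms bear these IAO charges, at B3LYP-D3(BJ)/def2-SVP: C6 -0.24, -0.26, -0.27; C8 -0.10, -0.12, -0.15; C5 0.26, 0.12, 0.05; O3 -0.38, -0.39, -0.31; C1 0.39, 0.36, 0.40; C7 -0.47, -0.21, -0.06.

C5 is the carbonyl carbon of the aldehyde group, joined to O3 and to the bromine-bearing C8, and among the labelled atoms C5 has become more negative by 0.14 e on the way to the transition state, more than any other. C7 is the methylene end of the alkene in partner B, next to the carbon with the two methoxy groups, and among the labelled atoms C7 has become more positive by 0.26 e on the way to the transition state, more than any other.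

Bond by bond, the Wiberg order (IAO basis, at B3LYP-D3(BJ)/def2-SVP) at the reactant end of the path, the transition state, the product end: C6-C1 0.00, 0.43, 0.95; O3-C7 0.01, 0.42, 0.95; C8-C5 1.02, 1.38, 1.77; C6-C8 1.85, 1.37, 1.02; C5-O3 1.88, 1.45, 1.08; C1-C7 1.73, 1.30, 0.95.

Over the bonds that form or break (C6-C1 and O3-C7), and not over those that only change their order, the synchronicity at the transition state comes to 0.97; at 1 all of them would have gone through the same share of their change in bond order.

For the shapes of the aldehyde and the alkene at the saddle point, to reach their shapes at the transition state the two partners need about as much electronic energy at B3LYP-D3(BJ)/def2-SVP in the gas phase: partner A 20.4 kcal/mol, partner B 20.1 kcal/mol. Between the atoms of the two distorted molecules the calculation finds an electronic interaction energy of -13.3 kcal/mol between the two distorted partners at the transition state at B3LYP-D3(BJ)/def2-SVP in the gas phase.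

The Wiberg orders of an atom's own changing bonds, summed at the reactant end of the path, then at the transition state, then at the product end: C5 (C8-C5 and C5-O3): 2.90, 2.83, 2.85, with less than 0.10 between the three; C7 (O3-C7 and C1-C7): 1.74, 1.72, 1.90, with a value at the transition state that is neither its lowest nor its highest by as much as 0.10.

For the closing of the ring through C6-C1 and O3-C7 the computed result is a 35.9 kcal/mol barrier in electronic energy above the separated molecules at ωB97M-V/def2-TZVP//B3LYP-D3(BJ)/def2-SVP in the gas phase.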